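How high is the barrier for this step? I turn to the drawing.

`OC1CCN(C[C:8]([C@@](O)(c2ccccc2)C2CCC2)=[O:4])CC1.[FeH2:7]<-1<-2(<-[C-]#[O+])<-[P:1](C)(C)CC[NH:6]2CC[P:2]1(C)C>>[FeH+:7]<-1<-2(<-[NH:6](CC[P:2]1(C)C)CC[P:1]2(C)C)<-[C-]#[O+].OC1CCN(C[C@@H:8]([C@@](O)(c2ccccc2)C2CCC2)[O-:4])CC1`

The origin of the coordinates and energies is a neural network potential, OrbMol v2. I want the step itself in plain words. What happens here is the shift of a hydride from a pincer complex of iron to a carbonyl group, as far as the ion pair. I read the metal now. The ligands on Fe7 at the start include carbon monoxide and an amine pincer with two dimethylphosphino arms. P1, N6 and P2 are the pincer atoms on Fe7. H7a and H7b sit on Fe7 as hydrides, and N6-H6 is the amine hydrogen of the pincer.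

Then I read the partner. It is a ketone. C8 is the carbonyl carbon and O4 its oxygen. On one side of C8 I find a carbon with a hydroxyl, a phenyl and a cyclobutyl group. On the other side a methylene leads to a hydroxypiperidine. In the end drawing, O4 carries a negative charge and Fe7 a positive one. In the drawing C8-H7a forms while Fe7-H7a breaks.

The drawing leaves me some questions. Where do the partners begin? The two drawn molecules make up one complex at the start. Which spin state do I take? All three points were computed as singlets. What does H6 do? H6 stays on N6, and at the end it holds O4 in an ion pair, and its own move was not followed. Where does H7a finish? At the end H7a still bridges to Fe7, a contact that is not drawn.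

What can I say of the shape in the starting form and the final form? No bond lengths are given for the start and the end, as too few were checked. I go to the saddle point instead, and I begin with the moving hydrogen. Fe7-H7a is 1.68 Å at the top of the barrier, and C8-H7a is 1.67 Å at the top of the barrier. I look at the carbonyl group next. At the top of the barrier O4-C8 stands at 1.25 Å. Then I look at the amine hydrogen. At the top of the barrier N6-H6 measures 1.02 Å, and at the top of the barrier O4···H6 stands at 2.26 Å. I finish with the other atoms on the metal. At the top of the barrier Fe7-H7b stands at 1.54 Å. Fe7-P1 stands at 2.21 Å at the top of the barrier, and Fe7-P2 is 2.17 Å at the top of the barrier.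

OrbMol v2 approximates ωB97M-V/def2-TZVPD; a small network trained at this level on similar steps corrected the electronic energies. I can now answer my opening question. The zero is the starting minimum, with gas-phase electronic energy. I read an 8.3 kcal/mol barrier. Just one starting conformer and arrangement of the partners was followed. The step ends 3.1 kcal/mol above its start, and I note 5.2 kcal/mol for the reverse step. Zero-point energy is not part of the electronic energies, while a hydrogen moves in this step. Just this step of the cycle was calculated.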